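Look at the left-hand molecule, `C[S:8][O:3][C:6](C)(C)[C:1]#[C:2]c1ccco1`, and start at the sulfur. What does S8 carry? A methyl group and O3, and nothing else. O3 leads on to C6, a carbon with two methyl groups of its own, and C6 is joined to C1. C1 and C2 share the triple bond, and on the far end of it, on C2, sits a furan ring.

Now place the right-hand side next to it. Here is the whole step as drawn: `C[S:8][O:3][C:6](C)(C)[C:1]#[C:2]c1ccco1>>C[S@:8](=[O:3])[C:2](c1ccco1)=[C:1]=[C:6](C)C`. Where has the sulfur gone? It now sits on C2, beside the furan ring, and O3 hangs on the sulfur alone. You can read off what has to happen: C2-S8 forms and C6-O3 breaks. C1-C6 rises to a double bond, and so does O3-S8. C2-C1, triple on the left, is drawn double on the right. As drawn, from left to right, this step is a [2,3]-sigmatropic rearrangement of a propargylic sulfenate to an allenyl sulfoxide.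

The saddle point and the minima on both sides of it were optimised at B3LYP-D3(BJ)/def2-SVP. At the saddle point, the reacting atoms form a ring of five atoms. Every other level you meet today is a single point on those same geometries. What stays open? How high is the barrier at each level, and how far does the number differ from one level to the next? And what sign does the reaction energy take at each?

Unless something else is named, an energy here is an electronic energy at B3LYP-D3(BJ)/def2-SVP in the gas phase and a barrier is counted from the minimum at the reactant end of the path. Take the shifts one at a time, starting with the first single point. From B3LYP-D3(BJ)/def2-SVP to B3LYP/6-31G(d)//B3LYP-D3(BJ)/def2-SVP the barrier, counted from the minimum at the reactant end of the path, rises by 1.5 kcal/mol; both barriers are in electronic energy in the gas phase. For the second single point, from B3LYP-D3(BJ)/def2-SVP to M06-2X/def2-TZVP//B3LYP-D3(BJ)/def2-SVP the barrier, counted from the minimum at the reactant end of the path, rises by 4.4 kcal/mol; both barriers are in electronic energy in the gas phase. For the third, from B3LYP-D3(BJ)/def2-SVP to ωB97X-D/def2-TZVP//B3LYP-D3(BJ)/def2-SVP the barrier, counted from the minimum at the reactant end of the path, rises by 2.2 kcal/mol; both barriers are in electronic energy in the gas phase.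

And the barriers themselves? You start from a barrier of 18.2 kcal/mol in electronic energy above the minimum at the reactant end of the path at B3LYP-D3(BJ)/def2-SVP in the gas phase. The first single point brings a barrier of 19.7 kcal/mol in electronic energy above the minimum at the reactant end of the path at B3LYP/6-31G(d)//B3LYP-D3(BJ)/def2-SVP in the gas phase. The second brings a barrier of 22.6 kcal/mol in electronic energy above the minimum at the reactant end of the path at M06-2X/def2-TZVP//B3LYP-D3(BJ)/def2-SVP in the gas phase. The third brings a barrier of 20.4 kcal/mol in electronic energy above the minimum at the reactant end of the path at ωB97X-D/def2-TZVP//B3LYP-D3(BJ)/def2-SVP in the gas phase.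

Now leave the saddle point and look at the two ends of the path, in the same order. You start from a 7.0 kcal/mol reaction energy in electronic energy between the minima at the two ends of the path at B3LYP-D3(BJ)/def2-SVP in the gas phase. Next comes a 5.2 kcal/mol reaction energy in electronic energy between the minima at the two ends of the path at B3LYP/6-31G(d)//B3LYP-D3(BJ)/def2-SVP in the gas phase. Then you have a 1.2 kcal/mol reaction energy in electronic energy between the minima at the two ends of the path at M06-2X/def2-TZVP//B3LYP-D3(BJ)/def2-SVP in the gas phase. The third single point ends the series with a -3.7 kcal/mol reaction energy in electronic energy between the minima at the two ends of the path at ωB97X-D/def2-TZVP//B3LYP-D3(BJ)/def2-SVP in the gas phase. By experiment this kind of rearrangement runs downhill, even where a calculation makes it uphill: in solution, propargylic sulfenates as a rule turn wholly into the allenyl sulfoxides.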